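The bonds to make and break stand in `CC(=O)c1ccc([C@:4]2(C)[CH2:6][C:1](=O)[O:3]2)cc1>>CC(=O)c1ccc([C:4](C)=[CH2:6])cc1.O=[C:1]=[O:3]`: C6-C1 breaks, C4-O3 breaks, C6-C4 rises to a double bond and O3-C1 rises to a double bond. No bond forms between atoms that are apart in the reactant: two bonds are lost, and the two that remain in the ring gain double-bond character.

Where do these bonds sit? All four lie in the four-membered lactone ring of `CC(=O)c1ccc([C@:4]2(C)[CH2:6][C:1](=O)[O:3]2)cc1`. Going round it, C4 is joined to C6, C6 to C1, C1 to O3, and O3 back to C4. C6-C1 and C4-O3 are opposite edges of that ring, and so are C6-C4 and O3-C1.

What does each ring atom carry? C4 bears a methyl group and a phenyl ring, and that phenyl ring has an acetyl group at its para position. C6 is a methylene carbon with two hydrogens. C1 is the carbonyl carbon of the lactone, with its doubly bonded oxygen outside the ring. O3 is the ring oxygen, bonded to C1 and C4. C4 is a stereocentre as drawn.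

What comes out when the ring opens along those two edges? Cutting opposite edges leaves two pieces, each with two ring atoms. C4 and C6 make the alkene `[CH2:6]=[C:4](C)c1ccc(C(C)=O)cc1`, with C6 as its methylene end and with the methyl group and the substituted phenyl ring still on C4, which is no longer a stereocentre. C1, O3 and the carbonyl oxygen make carbon dioxide, `O=C=O`.

What else changes? Nothing in the acetyl group or the phenyl ring: none of their bonds stands among those that change. The two ruptures belong to one step, and a single saddle point links the lactone to the two products.

No structure was relaxed in a solvent: each number there rests on single points at the gas-phase geometries and is set against the gas phase; energies are electronic, at B3LYP-D3(BJ)/def2-SVP, the barrier counted from the minimum at the reactant end of the path; 0.5 kcal/mol or less counts as about the same.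

The calculation finds for this step a barrier of 32.6 kcal/mol in the gas phase.

In the conductor-like model acetonitrile lowers the barrier by 5.3 kcal/mol and toluene lowers it by 2.7 kcal/mol.

In SMD acetonitrile lowers the barrier by 4.7 kcal/mol and toluene lowers it by 2.2 kcal/mol.

The two continuum models part most for acetonitrile: SMD gives a barrier 0.6 kcal/mol higher than the conductor-like model.

The charges are IAO charges.

The labelled atoms are C4, C6, C1 and O3, the atoms of the lactone ring as drawn: C6-C1 and C4-O3 break, and C6-C4 and O3-C1 rise to double bonds.

At the transition state the labelled atoms bear 0.25 e more charge, signs aside, than at the reactant end of the path.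

Take 100 steps computed alike whose labelled atoms bear over 0.10 e more charge, signs aside, at the transition state: acetonitrile in the conductor-like model lowers the barrier in 64 of them, leaves it about the same in 20 and raises it in 16; this step is among the 64 with the lower barrier; in SMD acetonitrile lowers this step's barrier.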